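Look at the left side of `C[N:4](C)/[C:5](N)=[N:2]\[C:8]#N>>C[N:4](C)[C:8]#N.N[C:5]#[N:2]`. C5 carries three nitrogens: N4 with its two methyl groups, an unsubstituted amino group, and N2, joined to C5 by a double bond as drawn. N2 has one more neighbour, C8, the carbon of a cyano group. N4 and C8 are each bonded to one end of the C5-N2 unit, and they are not bonded to each other.

What has to change? On the right side the dimethylamino group stands on the cyano carbon. N4-C8 forms, N2-C8 breaks and N4-C5 breaks, so one bond forms and two break. C5-N2, drawn double on the left, is drawn triple on the right, and the amino group stays on C5.

Where was this step located? The saddle point and the minima on both sides were optimised at B3LYP-D3(BJ)/def2-SVP in the gas phase. At the saddle point the reacting atoms N4, C5, N2 and C8 form a ring of four atoms. Every other level here is a single point on these geometries. Three questions stay open: what does a change of level do to the barrier of this step, how high is that barrier at each level, and what separates the two ends of the path?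

Energies need a stated footing before any of this can be settled. The level is B3LYP-D3(BJ)/def2-SVP in the gas phase and the energies are given in electronic energy, unless something else is named; a barrier is counted from the minimum at the reactant end of the path.

Now the change of level. For M06-2X/def2-TZVP, a single point on those geometries, in electronic energy in the gas phase, the change from B3LYP-D3(BJ)/def2-SVP to M06-2X/def2-TZVP//B3LYP-D3(BJ)/def2-SVP lowers the barrier, counted from the minimum at the reactant end of the path, by 2.6 kcal/mol. For ωB97M-V/def2-TZVP, again a single point on those geometries, in electronic energy in the gas phase, the change from B3LYP-D3(BJ)/def2-SVP to ωB97M-V/def2-TZVP//B3LYP-D3(BJ)/def2-SVP lowers the barrier, counted from the minimum at the reactant end of the path, by 4.0 kcal/mol.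

How high is the barrier itself? In the calculation, on the geometries optimised at B3LYP-D3(BJ)/def2-SVP, the saddle point's and those of the minima on both sides, the barrier in electronic energy above the minimum at the reactant end of the path in the gas phase comes to 84.2 kcal/mol at B3LYP-D3(BJ)/def2-SVP, 81.6 kcal/mol at M06-2X/def2-TZVP and 80.2 kcal/mol at ωB97M-V/def2-TZVP.

The last question concerns the two ends of the path. The calculation gives a 19.1 kcal/mol reaction energy in electronic energy between the minima at the two ends of the path at B3LYP-D3(BJ)/def2-SVP in the gas phase. Next stands a 16.0 kcal/mol reaction energy in electronic energy between the minima at the two ends of the path at M06-2X/def2-TZVP//B3LYP-D3(BJ)/def2-SVP in the gas phase. Then comes a 16.0 kcal/mol reaction energy in electronic energy between the minima at the two ends of the path at ωB97M-V/def2-TZVP//B3LYP-D3(BJ)/def2-SVP in the gas phase.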